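`COC(OC)/[CH:1]=[CH:7]/[CH:6]=[CH:8]\[CH:9]=[C:4]=O`

Bonds to make and break, C4-C1 and its neighbours along the chain, as drawn: `COC(OC)/[CH:1]=[CH:7]/[CH:6]=[CH:8]\[CH:9]=[C:4]=O>>COC(OC)[C@@H:1]1[CH:7]=[CH:6][CH:8]=[CH:9][C:4]1=O`. The step drawn here, read from left to right, is a six-electron ring closure of a dienylketene to a cyclohexa-2,4-dienone. Start with the reactant. Six carbons make an open chain, in the order C1, C7, C6, C8, C9, C4, and the chain holds three carbon-carbon double bonds: C1 to C7, C6 to C8, C9 to C4. The ketene end is C9 and C4: C4 carries a double bond to C9, a double bond to oxygen, and no hydrogen. C7, C6, C8 and C9 each carry one hydrogen and nothing else beyond the chain. C1, at the other end, carries one hydrogen and the dimethoxymethyl group, a single carbon with two methoxy groups and one hydrogen on it. That acetal carbon and its two oxygens have no bond on the list of changes. The double bond between C1 and C7 is drawn trans, with the acetal carbon and C6 on opposite sides. The double bond between C6 and C8 is drawn cis, with C7 and C9 on the same side. Both structures are neutral, and they are isomers of each other.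

Now the changes. C4-C1 forms, joining the two ends of the chain, and it is the only bond that forms. No bond breaks. Along the chain, C7-C1 drops to a single bond, C6-C7 rises to a double bond, C8-C6 drops to a single bond, C9-C8 rises to a double bond, and C4-C9 drops to a single bond. The carbon-oxygen double bond at C4 stays double in the drawing, and no hydrogen changes its carbon.

What is new in the product is a six-membered ring of carbons, closed by the new bond. C1 now has four single bonds, to C4, C7, its hydrogen and the dimethoxymethyl group, and it is drawn as a stereocentre with one configuration. C4 is now a ketone carbon, with its oxygen outside the ring.

Both barriers count from the reactant at its lowest located minimum, at B3LYP-D3(BJ)/def2-SVP, with geometries and harmonic frequencies of that level, as an ideal gas at 298.15 K and 1 atm; in this class one molecule passes through the saddle point. The Gibbs free energy of activation is the electronic barrier plus the changes in zero-point energy and thermal enthalpy, plus the entropy term, which is minus the temperature times the change in entropy. 7.8 kcal/mol in electronic energy, 9.9 kcal/mol in free energy: a correction of +2.1 kcal/mol. By itself the entropy term is +2.7 kcal/mol: on one molecule's way to the saddle point, translation and nearly all rotation stay as they were. Four in five of 66 counted reactions of the class show a correction from +0.7 kcal/mol to +2.1 kcal/mol, median +1.3 kcal/mol; here it lies at the upper end of that range. Adding 1.3 kcal/mol to the electronic barrier of each of these reactions gave the one in free energy to within 0.8 kcal/mol in at least four cases in five: the margin to keep. For this reaction the sum is 9.1 kcal/mol, the computed barrier 9.9 kcal/mol: a gap of 0.8 kcal/mol, inside the margin.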